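What sits on the reacting atoms? `Clc1ccc([C:1]([CH:5]=[C:10]=[O:9])=[O:4])cc1.[CH:2]#[CH:7]>>Clc1ccc(-[c:1]2[cH:5][c:10](=[O:9])[cH:7][cH:2][o:4]2)cc1`. C1 carries the chlorophenyl group and the carbonyl oxygen O4, and through C5 it reaches C10, the ketene carbon that holds O9. The other partner has nothing to show: C2 and C7 each bear one hydrogen and share a triple bond. O4-C2 and C10-C7 are the two new bonds. The ring of the product has six atoms. The step drawn here, read from left to right, is a [4+2] cycloaddition of an alpha-oxoketene with an alkyne to a 4H-pyran-4-one.

What should this cost? The forecaster reasoned that the four-atom unit from O4 to C10 was electron-poor and acetylene was not electron-rich, so no strong donor-acceptor match should lower the transition state. The forecaster judged the ketene highly reactive at its electrophilic carbon C10. It thought the chlorophenyl group a mild acceptor and otherwise a spectator. The forecaster reasoned that the whole step would trade a triple bond and the cumulated double bonds of the ketene for two new single bonds and a conjugated ring. It concluded that the step should be strongly exothermic, and it expected the stabilisation of the ring to add to that.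

A number means little until its convention is fixed: the level is ωB97M-V/def2-TZVP//B3LYP-D3(BJ)/def2-SVP in the gas phase and the energies are given in electronic energy, unless something else is named; a barrier is counted from the separated molecules. How high, then, is the saddle point? The calculation arrives at a barrier in electronic energy above the separated molecules at ωB97M-V/def2-TZVP//B3LYP-D3(BJ)/def2-SVP in the gas phase that comes to 22.6 kcal/mol. The blind forecast of 24.0 kcal/mol for the barrier in electronic energy above the separated molecules at ωB97M-V/def2-TZVP//B3LYP-D3(BJ)/def2-SVP in the gas phase lies 1.4 kcal/mol over the calculated value and counts as a hit.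

Is a bare electronic energy enough? Zero-point energy is the vibrational energy that a molecule keeps even at absolute zero. Once that term is included, the saddle point stands at a barrier in electronic energy with zero-point energy above the separated molecules at ωB97M-V/def2-TZVP//B3LYP-D3(BJ)/def2-SVP in the gas phase that comes to 23.8 kcal/mol. Enthalpy comes next, with a barrier in enthalpy above the separated molecules at ωB97M-V/def2-TZVP//B3LYP-D3(BJ)/def2-SVP in the gas phase that comes to 22.8 kcal/mol. Free energy in its harmonic form brings a barrier in free energy (harmonic, 1 atm) above the separated molecules at ωB97M-V/def2-TZVP//B3LYP-D3(BJ)/def2-SVP in the gas phase that comes to 34.1 kcal/mol. What of the low modes? Their treatment after Grimme yields a barrier in free energy (low modes after Grimme, 1 atm) above the separated molecules at ωB97M-V/def2-TZVP//B3LYP-D3(BJ)/def2-SVP in the gas phase that comes to 34.2 kcal/mol. The standard state is the remaining choice, and the harmonic treatment then comes with a barrier in free energy (harmonic, 1 M) above the separated molecules at ωB97M-V/def2-TZVP//B3LYP-D3(BJ)/def2-SVP in the gas phase that comes to 32.2 kcal/mol. The Grimme treatment on that same footing yields a barrier in free energy (low modes after Grimme, 1 M) above the separated molecules at ωB97M-V/def2-TZVP//B3LYP-D3(BJ)/def2-SVP in the gas phase that comes to 32.4 kcal/mol.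

All of these count from the separated molecules. Is that the only place to start? The minimum at the reactant end of the path is the complex, and from there the calculation has a barrier in electronic energy above the complex of the two partners at ωB97M-V/def2-TZVP//B3LYP-D3(BJ)/def2-SVP in the gas phase that comes to 25.9 kcal/mol. The last kind of energy, taken from the same minimum, shows a barrier in free energy (low modes after Grimme, 1 M) above the complex of the two partners at ωB97M-V/def2-TZVP//B3LYP-D3(BJ)/def2-SVP in the gas phase that comes to 28.4 kcal/mol.

Where does the step lead? The two sides differ by a reaction energy of -56.9 kcal/mol in electronic energy between the separate, relaxed molecules of the two sides at ωB97M-V/def2-TZVP//B3LYP-D3(BJ)/def2-SVP in the gas phase. The blind forecast of -62.0 kcal/mol for the reaction energy in electronic energy between the separate, relaxed molecules of the two sides at ωB97M-V/def2-TZVP//B3LYP-D3(BJ)/def2-SVP in the gas phase lies 5.1 kcal/mol under the calculated value. The path itself has a reaction energy of -53.5 kcal/mol in electronic energy between the minima at the two ends of the path at ωB97M-V/def2-TZVP//B3LYP-D3(BJ)/def2-SVP in the gas phase. The same minima also carry a reaction energy of -58.9 kcal/mol in electronic energy between the minima at the two ends of the path at B3LYP-D3(BJ)/def2-SVP in the gas phase.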